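What can be read off the drawing before any energy is asked for? The reactant `C[CH:5]([OH:4])[C:3](C)(N)N` carries a hydroxyl group on C5, made of O4 and H4, and a methyl group on the same carbon. Its neighbour C3 bears a methyl group and two amino groups. The products are `C[CH:3](N)N` and `C[CH:5]=[O:4]`. To get there, C3-H4 forms, O4-H4 breaks and C3-C5 breaks, while C5-O4 rises to a double bond. The atoms C3, C5, O4 and H4 make up a ring of four atoms at the transition state.

What would somebody say who had only these structures? The forecaster reasoned that a hydrogen passed across a ring of four atoms would have to travel at a badly bent angle. It thought that the electrons could not reorganise over a roomier loop, so it expected a costly climb. The forecaster judged that the two amino groups on C3 would do little for negative charge gathering there, though it thought that their lone pairs might ease the carbon-carbon cleavage somewhat. The forecaster argued that C3 should be reluctant to take up the hydrogen, so it expected the oxygen-hydrogen bond to give way before the new carbon-hydrogen bond appeared. With a growing carbonyl group paying back part of the cost, the transition state was expected in the middle of the path. The forecaster pictured one continuous motion, and it expected no resting place along the way.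

Before any of this is tested, two conventions have to be known. On energies, what follows is electronic energy at B3LYP-D3(BJ)/def2-SVP in the gas phase wherever nothing else is named, with each barrier counted from the minimum at the reactant end of the path. On the bookkeeping of bonds, charges are IAO charges and bond orders are Wiberg bond orders in the IAO basis.

Where do the atoms of the ring stand at the reactant end of the stretch? The thing to look at is the distance from H4 to C3 beside the carbon-carbon bond: at 2% of the stretch of the path in which the bonds change the electronic energy at B3LYP-D3(BJ)/def2-SVP in the gas phase is 23.3 kcal/mol above the minimum at the reactant end of the path, with C3-H4 at 2.32 Å (bond order 0.00), O4-H4 at 0.98 Å (0.83), C3-C5 at 1.91 Å (0.82).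

How high is the top? The calculation gives an 85.9 kcal/mol barrier in electronic energy above the minimum at the reactant end of the path at B3LYP-D3(BJ)/def2-SVP in the gas phase. Right beside it stands a 91.3 kcal/mol barrier in electronic energy above the minimum at the reactant end of the path at ωB97M-V/def2-TZVP//B3LYP-D3(BJ)/def2-SVP in the gas phase. On the height, the blind forecast of 58.0 kcal/mol for the barrier in electronic energy above the minimum at the reactant end of the path at B3LYP-D3(BJ)/def2-SVP in the gas phase came out 27.9 kcal/mol too low.

Where on the path is that top? The calculation says that the transition state lies at 38% of the stretch of the path in which the bonds change. On its position, the blind forecast that the transition state would be central holds: judged by how far the bond changes have come, the transition state is central.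

What must be known about the three bonds at that point? In the calculation, at the transition state, O4-H4 is further along than C3-H4, and C3-C5 is further along than C3-H4 at the transition state. Does that fix a sequence along the whole path? On the sequence, the blind forecast that O4-H4 would change before C3-H4 along the path has the numbers leaning in its favour: they put O4-H4 ahead in bond order change, though not by enough on every measure for a firm call.

Beyond the top, the question is to which atom H4 now belongs and what remains between C3 and C5: at 51% of the stretch of the path in which the bonds change the electronic energy at B3LYP-D3(BJ)/def2-SVP in the gas phase is 66.1 kcal/mol above the minimum at the reactant end of the path, with C3-H4 at 1.10 Å (bond order 0.60), O4-H4 at 1.64 Å (0.01), C3-C5 at 2.19 Å (0.11).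

Is there a pause anywhere between the two ends? On the shape of the path, the blind forecast that the path would run in one stage holds: the path has a single stage.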